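`CS(=O)(=O)O[B:6](OS(C)(=O)=O)[CH2:5][C:4](C)=[O:7]`

We look first at what is drawn. Boron, B6, carries two methanesulfonate groups, each bound through oxygen, and its third bond goes to the methylene carbon C5. Next to C5 stands the carbonyl carbon C4, which bears a methyl group and the oxygen O7. We write the step out: `CS(=O)(=O)O[B:6](OS(C)(=O)=O)[CH2:5][C:4](C)=[O:7]>>CS(=O)(=O)O[B:6](OS(C)(=O)=O)[O:7][C:4](C)=[CH2:5]`. As drawn, from left to right, this step is a 1,3-shift of boron from carbon to oxygen in an alpha-boryl ketone. Reading the two sides, B6-O7 forms and B6-C5 breaks, while C5-C4 rises to a double bond and C4-O7 drops to a single bond.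

From the structures one would expect the two sulfonate groups to make boron strongly Lewis acidic. The forecaster reasoned that O7 could begin to donate into the empty orbital on B6 already in the reactant, and that little reorganization would be needed to reach the saddle point. The forecaster expected a low barrier. It reasoned that a boron-oxygen bond in place of a boron-carbon bond should strongly stabilize the product. The forecaster expected a clearly exothermic reaction.

So how high is the saddle point above the ketone? Unless something else is named, an energy here is an electronic energy at ωB97M-V/def2-TZVP on geometries from B3LYP-D3(BJ)/def2-SVP in the gas phase, and a barrier is counted from the reactant at its lowest located minimum. The calculation finds a 13.7 kcal/mol barrier in electronic energy above the reactant at its lowest located minimum at ωB97M-V/def2-TZVP//B3LYP-D3(BJ)/def2-SVP in the gas phase. The blind forecast of 10.0 kcal/mol for the barrier in electronic energy above the reactant at its lowest located minimum at ωB97M-V/def2-TZVP//B3LYP-D3(BJ)/def2-SVP in the gas phase was 3.7 kcal/mol too low.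

Let us now change the kind of energy, one step at a time. With zero-point energy included, we have a 12.9 kcal/mol barrier in electronic energy with zero-point energy above the reactant at its lowest located minimum at ωB97M-V/def2-TZVP//B3LYP-D3(BJ)/def2-SVP in the gas phase. Enthalpy comes next, with a 12.4 kcal/mol barrier in enthalpy above the reactant at its lowest located minimum at ωB97M-V/def2-TZVP//B3LYP-D3(BJ)/def2-SVP in the gas phase. Free energy brings a 14.0 kcal/mol barrier in free energy (harmonic, 1 atm) above the reactant at its lowest located minimum at ωB97M-V/def2-TZVP//B3LYP-D3(BJ)/def2-SVP in the gas phase. The treatment of low modes after Grimme gives each vibration an entropy between that of a harmonic oscillator and that of a free rotor, closer to the rotor the softer the vibration, and it leaves zero-point energy and enthalpy harmonic. With that treatment we reach a 13.6 kcal/mol barrier in free energy (low modes after Grimme, 1 atm) above the reactant at its lowest located minimum at ωB97M-V/def2-TZVP//B3LYP-D3(BJ)/def2-SVP in the gas phase. For the standard state we write down a 14.0 kcal/mol barrier in free energy (harmonic, 1 M) above the reactant at its lowest located minimum at ωB97M-V/def2-TZVP//B3LYP-D3(BJ)/def2-SVP in the gas phase and a 13.6 kcal/mol barrier in free energy (low modes after Grimme, 1 M) above the reactant at its lowest located minimum at ωB97M-V/def2-TZVP//B3LYP-D3(BJ)/def2-SVP in the gas phase.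

Now we keep the geometries and change the level. The barrier in electronic energy above the reactant at its lowest located minimum in the gas phase, always with the saddle point and the minima on both sides as optimised at B3LYP-D3(BJ)/def2-SVP, comes to 16.2 kcal/mol at B3LYP-D3(BJ)/def2-SVP, 16.9 kcal/mol at B3LYP/6-31G(d), 16.9 kcal/mol at B3LYP-D3(BJ)/6-31G(d) and 13.7 kcal/mol at ωB97M-V/def2-TZVP. Going from B3LYP-D3(BJ)/def2-SVP to B3LYP/6-31G(d)//B3LYP-D3(BJ)/def2-SVP, in electronic energy in the gas phase, moves the barrier, counted from the reactant at its lowest located minimum, by 0.7 kcal/mol, which counts as about the same. Likewise, going from B3LYP-D3(BJ)/def2-SVP to B3LYP-D3(BJ)/6-31G(d)//B3LYP-D3(BJ)/def2-SVP, in electronic energy in the gas phase, moves the barrier, counted from the reactant at its lowest located minimum, by 0.7 kcal/mol, which counts as about the same.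

We turn to where the step leads. The blind forecast of -18.0 kcal/mol for the reaction energy in electronic energy between the separate, relaxed molecules of the two sides at ωB97M-V/def2-TZVP//B3LYP-D3(BJ)/def2-SVP in the gas phase was 8.4 kcal/mol too low. The path ends with a reaction energy in electronic energy between the minima at the two ends of the path at ωB97M-V/def2-TZVP//B3LYP-D3(BJ)/def2-SVP in the gas phase that comes to -8.6 kcal/mol. The separate molecules give a reaction energy in electronic energy between the separate, relaxed molecules of the two sides at ωB97M-V/def2-TZVP//B3LYP-D3(BJ)/def2-SVP in the gas phase that comes to -9.6 kcal/mol. The geometry's own level gives a reaction energy in electronic energy between the minima at the two ends of the path at B3LYP-D3(BJ)/def2-SVP in the gas phase that comes to -9.2 kcal/mol.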